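If one saddle point can be quoted with several barriers, which number is the barrier of this step?

Let us start from what is drawn and leave the energies for a moment: `C[C:2](C)([C:1]#[CH:9])[O:3][S@@:4](=O)c1cccnc1>>C[C:2](C)=[C:1]=[CH:9][S:4](=O)(c1cccnc1)=[O:3]`. On the left, C2 carries two methyl groups and the oxygen O3. C2 is also joined to C1, the inner carbon of a terminal alkyne, and the alkyne ends at C9, which bears one hydrogen. O3 links C2 to the sulfur S4, and S4 carries a second oxygen and a pyridine ring.

Now read across the arrow. C9-S4 forms and C2-O3 breaks. C1-C2 rises to a double bond, and O3-S4 rises to a double bond. C9-C1, drawn triple on the left, is drawn double on the right. At the transition state, C2, C1, C9, S4 and O3 form a ring of five atoms. As drawn, from left to right, this step is a [2,3] rearrangement of a propargyl sulfinate to an allenyl sulfone.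

Three questions are open. From which point is the climb to the saddle point counted? Which level of theory stands behind the figure? What does a surrounding solvent do to it?

We need one convention to begin with: unless the sentence names something else, read every energy as electronic energy at ωB97M-V/def2-TZVP on geometries from B3LYP-D3(BJ)/def2-SVP in the gas phase and every barrier as measured from the reactant at its lowest located minimum. On that footing, the calculation gives a barrier that comes to 30.4 kcal/mol above the reactant at its lowest located minimum, in electronic energy at ωB97M-V/def2-TZVP//B3LYP-D3(BJ)/def2-SVP in the gas phase.

Take the starting point next. The path itself has a minimum at its reactant end, and that minimum is a zero of its own. Counted from there, the step has a barrier that comes to 30.4 kcal/mol above the minimum at the reactant end of the path, in electronic energy at ωB97M-V/def2-TZVP//B3LYP-D3(BJ)/def2-SVP in the gas phase.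

Now keep the structures and vary the level of theory. One set of structures, the saddle point and the minima on both sides as optimised at B3LYP-D3(BJ)/def2-SVP, gives a barrier in electronic energy above the reactant at its lowest located minimum in the gas phase of 29.9 kcal/mol at B3LYP-D3(BJ)/def2-SVP, 35.9 kcal/mol at M06-2X/6-31G(d), 32.0 kcal/mol at M06-2X/def2-TZVP, 35.5 kcal/mol at ωB97X-D/def2-SVP and 30.4 kcal/mol at ωB97M-V/def2-TZVP. Each of three levels can also be set against the level of the geometry. Going from B3LYP-D3(BJ)/def2-SVP to M06-2X/6-31G(d)//B3LYP-D3(BJ)/def2-SVP, in electronic energy in the gas phase, raises the barrier, counted from the reactant at its lowest located minimum, by 6.0 kcal/mol. In the same way, going from B3LYP-D3(BJ)/def2-SVP to M06-2X/def2-TZVP//B3LYP-D3(BJ)/def2-SVP, in electronic energy in the gas phase, raises the barrier, counted from the reactant at its lowest located minimum, by 2.1 kcal/mol. Then, going from B3LYP-D3(BJ)/def2-SVP to ωB97X-D/def2-SVP//B3LYP-D3(BJ)/def2-SVP, in electronic energy in the gas phase, raises the barrier, counted from the reactant at its lowest located minimum, by 5.6 kcal/mol.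

Solvent comes last, with two solvents, each under two continuum models. For the first solvent, the barrier, counted from the reactant at its lowest located minimum, falls by 1.7 kcal/mol on the way from the gas phase into a conductor-like polarizable continuum model of acetonitrile, at B3LYP-D3(BJ)/def2-SVP, in electronic energy. Under its second model, the barrier, counted from the reactant at its lowest located minimum, falls by 1.7 kcal/mol on the way from the gas phase into the SMD (solvation model based on density) continuum model of acetonitrile, at B3LYP-D3(BJ)/def2-SVP, in electronic energy. For the other solvent, the barrier, counted from the reactant at its lowest located minimum, moves by 0.9 kcal/mol on the way from the gas phase into a conductor-like polarizable continuum model of toluene, at B3LYP-D3(BJ)/def2-SVP, in electronic energy: the two values count as about the same. Under its second model, the barrier, counted from the reactant at its lowest located minimum, moves by 0.9 kcal/mol on the way from the gas phase into the SMD (solvation model based on density) continuum model of toluene, at B3LYP-D3(BJ)/def2-SVP, in electronic energy: the two values count as about the same.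

Where does the step lead? The step shows a reaction energy that comes to -1.7 kcal/mol between the minima at the two ends of the path, in electronic energy at B3LYP-D3(BJ)/def2-SVP in the gas phase. It also shows a reaction energy that comes to -13.3 kcal/mol between the minima at the two ends of the path, in electronic energy at ωB97M-V/def2-TZVP//B3LYP-D3(BJ)/def2-SVP in the gas phase.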